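`CC(C)(C)[C:1]#[N+:6][CH-:9][C:7](C)=[O:5]`

One bond has to be made, C1-O5, and no bond is broken outright. Alongside it, C7-O5 drops to a single bond, C9-C7 rises to a double bond, and C1-N6, drawn as a triple bond in the reactant, becomes a bond of the ring. As drawn, the reactant carries a formal positive charge on N6 and a formal negative charge on C9, and the chain runs from C1 through N6, C9 and C7 to O5. The product is a five-membered ring with one oxygen and one nitrogen. For the tert-butyl member the reaction is `CC(C)(C)[C:1]#[N+:6][CH-:9][C:7](C)=[O:5]>>CC(C)(C)[c:1]1[o:5][c:7](C)[cH:9][n:6]1`, and for the trifluoromethyl member it is `C[C:7](=[O:5])[CH-:9][N+:6]#[C:1]C(F)(F)F>>C[c:7]1[o:5][c:1](C(F)(F)F)[n:6][cH:9]1`.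

The two members differ in one group. That group sits directly on C1, an atom that gains a bond in this step. The methyl group on C7, the hydrogen on C9 and the chain itself are common to both. What does the exchange of a tert-butyl group for a trifluoromethyl group do to the barrier? How long is the new bond at each transition state, and what charge sits on each of its two atoms?

The energies come first. Throughout, barriers are counted from the reactant at its lowest located minimum; unless something else is named they are given in electronic energy, in the gas phase, at ωB97M-V/def2-TZVP//B3LYP-D3(BJ)/def2-SVP. In the calculation, from the tert-butyl member to the trifluoromethyl member the barrier in electronic energy above the reactant at its lowest located minimum at ωB97M-V/def2-TZVP//B3LYP-D3(BJ)/def2-SVP in the gas phase goes up by 3.6 kcal/mol, from 0.3 kcal/mol to 3.9 kcal/mol.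

The two transition states can now be read atom by atom. For this, by bond order is meant the Wiberg bond order in the IAO basis, by charge the IAO charge, at B3LYP-D3(BJ)/def2-SVP. Where on the path does each saddle point lie? The transition state is early in both members. The one bond that forms is the obvious place to begin, as it ends on the carbon that bears the varied group. How long is C1-O5 at the two saddle points? C1-O5 at the transition state of the tert-butyl member, 2.55 Å, is longer than that bond at the transition state of the trifluoromethyl member, 2.45 Å. The carbon end of that bond comes next. The charge on C1 at the transition state of the trifluoromethyl member, 0.02 e, is more negative than that at the transition state of the tert-butyl member, 0.14 e.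

Where does the step end? Both members close the same kind of ring, `Cc1cnc(C(C)(C)C)o1` on one side and `Cc1cnc(C(F)(F)F)o1` on the other. For these two ring closures, the reaction energy in electronic energy between the separate, relaxed molecules of the two sides at ωB97M-V/def2-TZVP//B3LYP-D3(BJ)/def2-SVP in the gas phase for the trifluoromethyl member, -49.8 kcal/mol, is lower than that for the tert-butyl member, -48.0 kcal/mol. Beside the first pair of barriers stands a second, where the barrier in electronic energy above the reactant at its lowest located minimum at B3LYP-D3(BJ)/def2-SVP in the gas phase for the trifluoromethyl member, 4.0 kcal/mol, is higher than that for the tert-butyl member, 1.4 kcal/mol.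

The oxygen end of the new bond remains. At that atom, the charge on O5 at the transition state of the tert-butyl member, -0.50 e, is more negative than that at the transition state of the trifluoromethyl member, -0.41 e. Does the charge on O5 at the transition state go along with the barrier here?

In this pair the lower barrier in electronic energy above the reactant at its lowest located minimum at ωB97M-V/def2-TZVP//B3LYP-D3(BJ)/def2-SVP in the gas phase goes with the more negative charge on O5 at the transition state.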